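`CC(C)(C)[N+:3](=[CH2:6])[O-:7].C[C:5]#[CH:8]>>CC(C)(C)[N:3]1[CH2:6][CH:8]=[C:5](C)[O:7]1`

`CC(C)(C)[N+:3](=[CH2:6])[O-:7].Br[C:5]#[CH:8]>>CC(C)(C)[N:3]1[CH2:6][CH:8]=[C:5](Br)[O:7]1`

The two reactions shown share their class: either one, taken from left to right as drawn, is a 1,3-dipolar cycloaddition of a nitrone to an alkyne.

The methyl member and the bromo member start from the same nitrone: a tert-butyl group on N3, a double bond between N3 and C6, and O7 bonded to N3, with the positive formal charge on N3 and the negative one on O7. The partner on the left-hand side of each member is an alkyne, with a triple bond between C5 and C8 and a hydrogen on C8. Each left-hand side thus holds two separate molecules. Each right-hand side holds one molecule with a five-membered ring, running N3, C6, C8, C5, O7, and the two formal charges are gone. The same changes apply to both members. Two bonds form, C6-C8 and O7-C5. C6-N3 drops to a single bond, and C8-C5 drops to a double bond. The one group that is changed stands on C5: a methyl group in the methyl member, a bromine atom in the bromo member. On the left-hand side it sits directly on an alkyne carbon whose bonds change. On the right-hand side it sits on that same atom, C5, now a ring atom bonded to O7.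

For both members the reaction energy is taken between the separate, relaxed molecules of the two sides, right-hand side less left-hand side; reactants and products keep the structures optimised at B3LYP-D3(BJ)/def2-SVP, at whichever level their energy is computed; reaction energies are ranked with their signs, the more negative being the lower, and not ranked at 1.0 kcal/mol or less apart; the four reaction energies are electronic energies, computed for the gas phase.

The methyl member has a reaction energy of -49.6 kcal/mol at B3LYP-D3(BJ)/def2-SVP, the bromo member one of -53.2 kcal/mol, so that the bromo member lies 3.6 kcal/mol lower.

At ωB97M-V/def2-TZVP the methyl member shows a reaction energy of -50.6 kcal/mol, the bromo member one of -54.6 kcal/mol; the difference comes to 4.0 kcal/mol, and the lower value belongs to the bromo member.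

The bromo member's reaction energy less the methyl member's equals the energy of an exchange on paper, in which the bromo member's reaction runs forwards and the methyl member's backwards.

On going from B3LYP-D3(BJ)/def2-SVP to ωB97M-V/def2-TZVP the reaction energy of the methyl member shifts by -1.0 kcal/mol, the one of the bromo member by -1.4 kcal/mol; the difference between the two changes by 0.4 kcal/mol, from -3.6 kcal/mol to -4.0 kcal/mol.

From 297 reactions of this class 293 pairs were formed and counted: by size, reaction energies shift by 0.9 kcal/mol in the median and differences change by 0.7 kcal/mol; eight in ten differences change by no more than 1.9 kcal/mol; a lower member is named at B3LYP-D3(BJ)/def2-SVP in 188 pairs; at ωB97M-V/def2-TZVP that member stays lower in 174, gives way in none, and the call is too close in 14; this pair is part of that count.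

In the case of one more pair from this class, the difference at B3LYP-D3(BJ)/def2-SVP serves as the estimate at ωB97M-V/def2-TZVP, to within 1.9 kcal/mol eight times out of ten; the ranking is kept in 174 of 188 ranked pairs; single reaction energies are shifted more, but less than twice as much: 0.9 kcal/mol against 0.7 kcal/mol in the median; what is measured is the change of level, not the error of either level.

This pair: a change of 0.4 kcal/mol in the difference, within the 1.9 kcal/mol that covers eight pairs in ten; and the bromo member keeps the lower reaction energy from B3LYP-D3(BJ)/def2-SVP to ωB97M-V/def2-TZVP.

How often such an estimate holds was counted on some computed cases of the class; for further cases it may hold less often.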